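`CC[C:5]1=[CH:4][CH2:9][S:8](=O)(=O)[C:6]1(C)C`

How long is each bond to S8 at the transition state of this step, and what does reaching that point cost? I write the step down: `CC[C:5]1=[CH:4][CH2:9][S:8](=O)(=O)[C:6]1(C)C>>CC[C:5]([CH:4]=[CH2:9])=[C:6](C)C.O=[S:8]=O`. As drawn, from left to right, this step is a cheletropic loss of sulfur dioxide from a 3-sulfolene to a diene.

I read the ring now. It has five atoms: C4, C5, C6, S8 and C9. S8 carries two oxygens. C9 is a methylene end with two hydrogens, C6 bears two methyl groups, and C5 bears the ethyl group. Two bonds break: C9-S8 and C6-S8. The carbon frame changes around them: C9-C4 rises to a double bond, C5-C6 rises to a double bond, and C4-C5 drops to a single bond. The two carbons on sulfur carry different groups. Does that difference show in the lengths?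

I begin with the reactant, which has C9-S8 at 1.83 Å at the reactant end of the path and C6-S8 at 1.88 Å. The optimised saddle point has 2.42 Å for C9-S8 and 2.26 Å for C6-S8 at the transition state. I also check its motion: it has a single imaginary frequency of 288i cm-1, and of the stretching of the two breaking bonds in the imaginary mode, C9-S8 makes up 57%.

I need a yardstick for the next question: by bond order is meant the Wiberg bond order in the IAO basis, by charge the IAO charge, at B3LYP-D3(BJ)/def2-SVP. How far has each breaking bond changed, then? At the transition state I read a bond order of 0.29 for C9-S8 at the transition state and a bond order of 0.36 for C6-S8. C9-S8 has covered 62% of the way to its product bond order, and C6-S8 has covered 52% of the way to its product bond order. Now the carbon frame. Here I read a bond order of 1.42 for C9-C4, a bond order of 1.26 for C5-C6 and a bond order of 1.47 for C4-C5. For the step as a whole I note a synchronicity of 0.92 at the transition state.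

Where does this point lie between reactant and product? The transition state is central. How many stages does the step have? Along the path the bonds change in one stage.

What happens to the charge on sulfur? I compare S8 with a charge of 1.88 e at the reactant end of the path with S8 with a charge of 1.48 e at the transition state.

Only now do I ask about height. What follows is free energy (harmonic, 1 M) at ωB97M-V/def2-TZVP on geometries from B3LYP-D3(BJ)/def2-SVP in the gas phase, with each barrier counted from the reactant at its lowest located minimum, wherever nothing else is named. The calculation gives the step a barrier that comes to 35.5 kcal/mol above the reactant at its lowest located minimum, in free energy (harmonic, 1 M) at ωB97M-V/def2-TZVP//B3LYP-D3(BJ)/def2-SVP in the gas phase. And where does the step end? It closes with a reaction energy of 6.8 kcal/mol between the separate, relaxed molecules of the two sides, in free energy (harmonic, 1 M) at ωB97M-V/def2-TZVP//B3LYP-D3(BJ)/def2-SVP in the gas phase.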